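`C[C:5]1(C)[C:7](=O)[O:1][C@@H:2]1c1ccoc1>>C[C:5](C)=[CH:2]c1ccoc1.O=[C:7]=[O:1]`

`CC(C)(C)[C@@H:2]1[O:1][C:7](=O)[C:5]1(C)C>>CC(C)(C)[CH:2]=[C:5](C)C.O=[C:7]=[O:1]`

The two reactions shown share their class: either one, taken from left to right as drawn, is a loss of carbon dioxide from a beta-lactone ([2+2] cycloreversion to an alkene).

Same in both: the left-hand side is one molecule, a four-membered lactone ring of O1, C2, C5 and C7, with a carbonyl oxygen on C7 and two methyl groups on C5. The right-hand side is two molecules: carbon dioxide, which holds C7 and O1, and an alkene, which holds C2 and C5. Bonds gone on the right-hand side, in both members: C5-C7 and C2-O1. New on the right-hand side: C5-C2 rises to a double bond in the alkene, and O1-C7 rises to a double bond in carbon dioxide. C2 is drawn as a stereocentre on the left-hand side and is an alkene carbon on the right-hand side. The one group changed sits on C2, directly on an atom whose bonds change: a 3-furyl group in the 3-furyl member, a tert-butyl group in the tert-butyl member. On the left-hand side, that puts the group on the ring carbon bonded to O1 and C5. On the right-hand side, it stands on the alkene carbon, across the double bond from the C5 that carries the two methyl groups.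

Reactants and products keep their gas-phase structures, and the solvent model is applied to these in a single-point calculation; neither the kind of energy nor the level changes: each number is an electronic reaction energy at B3LYP-D3(BJ)/def2-SVP; which member has the lower, that is the more negative, reaction energy is said only for differences above 1.0 kcal/mol; right-hand side less left-hand side, taken between the separate, relaxed molecules of the two sides: that is either member's reaction energy.

In the gas phase the reaction energy of the 3-furyl member is -11.6 kcal/mol and that of the tert-butyl member -6.9 kcal/mol, so that the 3-furyl member lies 4.7 kcal/mol lower.

For the reaction energy in a conductor-like polarizable continuum model of acetonitrile the calculation returns -9.3 kcal/mol for the 3-furyl member and -3.8 kcal/mol for the tert-butyl member; the 3-furyl member's reaction energy is the lower of the two, by 5.5 kcal/mol.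

The difference, the tert-butyl member's reaction energy less the 3-furyl member's, is itself a reaction energy: that of a formal exchange, the tert-butyl member's reaction run forwards and the 3-furyl member's run backwards.

The step from the gas phase to the conductor-like model of acetonitrile changes the reaction energy of the 3-furyl member by +2.3 kcal/mol and that of the tert-butyl member by +3.1 kcal/mol: the difference goes from +4.7 kcal/mol to +5.5 kcal/mol, a change of 0.8 kcal/mol.

In this class, where 196 pairs of 106 reactions are counted, a pair's difference changes by a median of 0.6 kcal/mol, against 2.7 kcal/mol for a reaction energy alone, both as sizes; in eight pairs out of ten the change is 1.0 kcal/mol or less; a lower member can be named in the gas phase in 140 pairs: in the conductor-like model of acetonitrile the same member is lower in 120, the other in none, and the call is too close in 20; this pair is part of that count.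

If the pair is a new one of this class, the difference in the gas phase is kept as the estimate in the conductor-like model of acetonitrile, with 1.0 kcal/mol either way covering eight cases out of ten; in 120 of the 140 ranked pairs the lower member stays the same; one reaction energy alone shifts by 2.7 kcal/mol in the median, at least double the 0.6 kcal/mol of a difference; the 1.0 kcal/mol reflects how the differences scatter, not how accurate the continuum model is.

The rule, applied to this pair, misses by 0.8 kcal/mol, within the 1.0 kcal/mol allowed; in the gas phase as in the conductor-like model of acetonitrile, the lower reaction energy belongs to the 3-furyl member.

How often such an estimate holds was counted on some computed cases of the class; for further cases it may hold less often.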